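The forecaster thought of one question on seeing the step `C1CC1[C@@H:1]([C:8](=[O:7])[O-:10])[N+:4](=[O:6])[O-:2]>>[O:7]=[C:8]=[O:10].C1CC1/[CH:1]=[N+:4](/[O-:6])[O-:2]`: where would the electron pair of the breaking bond go? As drawn, from left to right, this step is a loss of carbon dioxide from a nitroacetate anion.

The drawing fixes the cast. C1 bears a hydrogen, the cyclopropyl ring, the carboxylate carbon C8 and the nitro nitrogen N4. C8 carries O7 and O10, and N4 carries O2 and O6. One bond is drawn to break, C8-C1, and none is drawn to form. On the right stand carbon dioxide, `O=C=O`, and the remaining anion, `[O-:6][N+:4]([O-:2])=[CH:1]C1CC1`, in which C1 and N4 are drawn with a double bond.

The forecaster reasoned that the electron pair would stay on C1 and that the nitro group would take it up. It thought that the negative charge should pass from the carboxylate oxygens to the nitro oxygens. The forecaster argued that the acceptor power of the nitro group should stabilise the incipient carbanion on C1. The cyclopropyl ring was thought to do neither much good nor much harm. The forecaster judged that the barrier would depend mainly on the cost of stretching the carbon-carbon bond before the delocalisation onto the nitro group had developed. It also expected that the carbon dioxide fragment would have to bend toward linearity and that the nitro group would have to rotate into conjugation. The breaking bond should be stretched beyond a normal single bond at the transition state and should stop short of full separation. The forecaster reasoned that charge transfer to the nitro group should be advanced while the two fragments still interact. The forecaster concluded that the transition state would be central.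

The calculation can now be taken point by point, starting with the energies. Unless the sentence names something else, read every energy as electronic energy at ωB97M-V/def2-TZVP on geometries from B3LYP-D3(BJ)/ma-def2-SVP (with p functions on hydrogen) in a conductor-like polarizable continuum model of water and every barrier as measured from the reactant at its lowest located minimum; the geometries were optimised in that medium too.

For the climb to the saddle point, the calculation gives a barrier of 20.0 kcal/mol in electronic energy above the reactant at its lowest located minimum at ωB97M-V/def2-TZVP//B3LYP-D3(BJ)/ma-def2-SVP (with p functions on hydrogen) in a conductor-like polarizable continuum model of water. The blind forecast of 22.0 kcal/mol for the barrier in electronic energy above the reactant at its lowest located minimum at ωB97M-V/def2-TZVP//B3LYP-D3(BJ)/ma-def2-SVP (with p functions on hydrogen) in a conductor-like polarizable continuum model of water turned out 2.0 kcal/mol too high, which counts as a hit. The balance of the whole step comes out as a reaction energy that comes to 16.0 kcal/mol in electronic energy between the separate, relaxed molecules of the two sides at ωB97M-V/def2-TZVP//B3LYP-D3(BJ)/ma-def2-SVP (with p functions on hydrogen) in a conductor-like polarizable continuum model of water.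

The geometry is the next matter. The optimised reactant has C8-C1 at 1.58 Å at the reactant end of the path. The computed saddle point has C8-C1 at 2.29 Å at the transition state. The forecast of 2.15 Å for C8-C1 turned out 0.14 Å too short, which counts as a hit.

The electronic description needs its own convention. By bond order is meant the Wiberg bond order in the IAO basis, by charge the IAO charge, at B3LYP-D3(BJ)/ma-def2-SVP (with p functions on hydrogen).

The two carbons of the breaking bond are the natural place to read the charges. The path opens with C8 with a charge of 0.52 e at the reactant end of the path and C1 with a charge of -0.12 e. It continues with C8 with a charge of 0.64 e at the transition state and C1 with a charge of -0.20 e.

How far have the bonds come at this point? The breaking bond stands as C8-C1 with a bond order of 0.21, and C8-C1 stands at 76% of its change in bond order. Within the departing carbon dioxide, the computed structure has O10-C8 with a bond order of 1.80 and O7-C8 with a bond order of 1.81. Around the nitrogen there are C1-N4 with a bond order of 1.29, N4-O6 with a bond order of 1.25 and N4-O2 with a bond order of 1.26. Along the path the bonds change in one stage.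

On the position of the saddle point along this path, the blind forecast that the transition state would be central does not hold: this is a late transition state.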